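Question: in the step `C[CH2:3][OH:9].Fc1cccc([N:7]=[CH2:8])c1>>C[CH:3]=[O:9].Fc1cccc([NH:7][CH3:8])c1`, which bonds change, between which atoms, and what does the calculation give for the two sides of that step?

In ethanol, `C[CH2:3][OH:9]`, C3 carries a methyl group, O9, H3 and one further hydrogen, and O9 carries H9. In the imine `[CH2:8]=[N:7]c1cccc(F)c1`, N7 is doubly bonded to C8, a methylene end, and singly bonded to a benzene ring. That ring has a fluorine meta to N7, and N7 carries no hydrogen. Every species is drawn without a formal charge.

As drawn, from left to right, this step is an uncatalysed transfer of two hydrogens from an alcohol to an imine.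

H3 passes from C3 to C8, and H9 passes from O9 to N7. On the product side, H3-C8 and H9-N7 are the new bonds, while H3-C3 and O9-H9 are gone. C3-O9 rises to a double bond, and C8-N7 drops to a single bond. One product is acetaldehyde, `C[CH:3]=[O:9]`, in which C3 bears the methyl group, O9 and one hydrogen, and O9 bears no hydrogen. The other is the amine `[CH3:8][NH:7]c1cccc(F)c1`. There C8 is a methyl group on N7, with H3 as its third hydrogen, and N7 has three single bonds, to C8, the former H9 and the ring.

A reaction energy is the difference between the separate, relaxed molecules of the two sides; the energies are electronic, in the gas phase; one set of geometries, optimised at B3LYP-D3(BJ)/def2-SVP, serves both levels.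

For this step the calculation gives a reaction energy of -12.0 kcal/mol at M06-2X/def2-TZVP and of -12.9 kcal/mol at ωB97M-V/def2-TZVP, a shift of -0.9 kcal/mol.

Over 168 counted steps of this class, the same change of level shifts the reaction energy by -1.2 kcal/mol in the median, by -1.6 kcal/mol to -0.9 kcal/mol in eight of ten; this step, one of those counted, lies at the upper end of that span.

On a further step of the class, take 1.2 kcal/mol off the value at M06-2X/def2-TZVP, and the result estimates its reaction energy at ωB97M-V/def2-TZVP, allowing 0.4 kcal/mol, as far as that span reaches from the median; the margin is on the shift between the two levels alone, not on how accurate either level is.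

For this step the rule yields -12.0 kcal/mol less 1.2 kcal/mol, that is -13.2 kcal/mol, against -12.9 kcal/mol at ωB97M-V/def2-TZVP, a gap of 0.3 kcal/mol, inside the margin.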